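In `C[CH2:7][CH:9](C)[C:6](=O)O>>C/[CH:7]=[CH:9]/C.O=[CH:6]O`, which bonds have to be made and broken, C6-H7, C7-H7 and C9-C6 among them, and how far does the barrier of this step shift between two kinds of calculation?

The class of this step gathers steps that start from one molecule, drawn from two public data sets and recomputed alike, in each of which, as here, a carbon-hydrogen bond forms, a carbon-carbon bond breaks, a carbon-hydrogen bond breaks and a carbon-carbon single bond becomes a double bond. In the steps of one class the same bonds change and the same ones share an atom; the members have at most 10 non-hydrogen atoms.

Here are the labels. C6-H7 forms, C7-H7 breaks and C9-C6 breaks, while C9-C7 rises to a double bond. The reactant is a butanoic acid with a methyl group on its alpha carbon, C9. That carbon is joined to C6, the carboxyl carbon, which bears the carbonyl oxygen and the hydroxyl group. C9 also carries one hydrogen and is joined to C7. C7 is a methylene carbon: it bears H7, another hydrogen and the methyl group at the end of the chain. The hydrogen that travels and the carboxyl group therefore stand on neighbouring carbons. At the saddle point the reacting atoms C6, C9, C7 and H7 form a ring of four atoms. One molecule gives two. The new double bond between C7 and C9 makes a butene, drawn trans, in which each of these two carbons bears one methyl group and one hydrogen. The new bond from C6 to H7 makes formic acid, with the former H7 on C6 where C9 stood.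

Counted from the minimum at the reactant end of the path: electronic energies, gas phase, geometries from B3LYP-D3(BJ)/def2-SVP throughout. At M06-2X/def2-TZVP this step's barrier is 98.9 kcal/mol, at ωB97M-V/def2-TZVP 99.8 kcal/mol: a move by +0.9 kcal/mol. Its class, 309 steps computed alike, has a median of +0.2 kcal/mol for that change, with eight of ten from -1.6 kcal/mol to +1.3 kcal/mol: this step lies inside that span. The class's median move is small, +0.2 kcal/mol, so it is the allowance that counts; take the barrier at M06-2X/def2-TZVP of a next step computed alike and add the median of its class; the barrier at ωB97M-V/def2-TZVP should lie within 1.8 kcal/mol of that: of the steps counted, eight of ten or more bear that out. Two distances for this step: 0.9 kcal/mol between its barriers at M06-2X/def2-TZVP and at ωB97M-V/def2-TZVP as they stand, 0.7 kcal/mol once the median is added (99.1 kcal/mol): the latter is within the allowance. This step is one of the 309 steps counted.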